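`O=[N+]([O-])c1ccc([C:8]#[N+:9][O-:5])cc1.O=C[C:3](Cl)=[CH2:1]`

Five atoms, C3, C8, N9, O5 and C1, make up the ring of the reacting atoms at the saddle point of this step: `O=[N+]([O-])c1ccc([C:8]#[N+:9][O-:5])cc1.O=C[C:3](Cl)=[CH2:1]>>O=C[C@@:3]1(Cl)[C:8](c2ccc([N+](=O)[O-])cc2)=[N:9][O:5][CH2:1]1`. A sceptic begins with what the drawing alone fixes. As drawn, from left to right, this step is a 1,3-dipolar cycloaddition of a nitrile oxide to an alkene.

In the left-hand molecule, C8 carries a benzene ring with a nitro group opposite it, and N9 stands between C8 and O5. In the other molecule, C3 carries a chlorine atom and an aldehyde group, and C1 is a methylene end. Two bonds form, C8-C3 and O5-C1. C3-C1 drops to a single bond, and C8-N9 drops to a double bond.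

Where do the structures come from? The saddle point and the minima on both sides were optimised at B3LYP-D3(BJ)/def2-SVP in the gas phase, and every other level here is a single point on those geometries. The saddle point is s-trans: the oxygen of the carbonyl group on C3 lies on the side of its bond to C3 away from the double bond C3-C1.

What remains open? How far does the barrier differ from level to level on these structures? How high is it at each level? And what is the reaction energy at each? Any answer needs its convention stated. Unless something else is named, barriers are counted from the separated molecules and given in electronic energy, in the gas phase, at B3LYP-D3(BJ)/def2-SVP.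

Which levels keep the basis set of the geometry's own level? There are two, and the sceptic takes them in turn. Going from B3LYP-D3(BJ)/def2-SVP to B3LYP/def2-SVP//B3LYP-D3(BJ)/def2-SVP, in electronic energy in the gas phase, raises the barrier, counted from the separated molecules, by 9.2 kcal/mol. Going from B3LYP-D3(BJ)/def2-SVP to ωB97X-D/def2-SVP//B3LYP-D3(BJ)/def2-SVP, in electronic energy in the gas phase, raises the barrier, counted from the separated molecules, by 4.7 kcal/mol.

What does a change of basis set alone do? One level answers that. Going from B3LYP-D3(BJ)/def2-SVP to B3LYP-D3(BJ)/6-31G(d)//B3LYP-D3(BJ)/def2-SVP, in electronic energy in the gas phase, lowers the barrier, counted from the separated molecules, by 1.5 kcal/mol.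

Two levels remain, each with another functional and another basis set. Going from B3LYP-D3(BJ)/def2-SVP to M06-2X/6-31G(d)//B3LYP-D3(BJ)/def2-SVP, in electronic energy in the gas phase, raises the barrier, counted from the separated molecules, by 3.2 kcal/mol. Going from B3LYP-D3(BJ)/def2-SVP to M06-2X/6-311+G(d,p)//B3LYP-D3(BJ)/def2-SVP, in electronic energy in the gas phase, raises the barrier, counted from the separated molecules, by 4.5 kcal/mol.

Those are differences; what are the barriers themselves? The starting value is a 7.0 kcal/mol barrier in electronic energy above the separated molecules at B3LYP-D3(BJ)/def2-SVP in the gas phase. In the order of the shifts, the calculation next has a 16.2 kcal/mol barrier in electronic energy above the separated molecules at B3LYP/def2-SVP//B3LYP-D3(BJ)/def2-SVP in the gas phase. Then comes an 11.7 kcal/mol barrier in electronic energy above the separated molecules at ωB97X-D/def2-SVP//B3LYP-D3(BJ)/def2-SVP in the gas phase. The change of basis set brings a 5.5 kcal/mol barrier in electronic energy above the separated molecules at B3LYP-D3(BJ)/6-31G(d)//B3LYP-D3(BJ)/def2-SVP in the gas phase. The two remaining levels give a 10.2 kcal/mol barrier in electronic energy above the separated molecules at M06-2X/6-31G(d)//B3LYP-D3(BJ)/def2-SVP in the gas phase. Beside it stands an 11.5 kcal/mol barrier in electronic energy above the separated molecules at M06-2X/6-311+G(d,p)//B3LYP-D3(BJ)/def2-SVP in the gas phase.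

And the two ends of the path? In the same order, the starting value is a reaction energy of -39.6 kcal/mol in electronic energy between the separate, relaxed molecules of the two sides at B3LYP-D3(BJ)/def2-SVP in the gas phase. Next stands a reaction energy of -31.0 kcal/mol in electronic energy between the separate, relaxed molecules of the two sides at B3LYP/def2-SVP//B3LYP-D3(BJ)/def2-SVP in the gas phase. After it comes a reaction energy of -45.0 kcal/mol in electronic energy between the separate, relaxed molecules of the two sides at ωB97X-D/def2-SVP//B3LYP-D3(BJ)/def2-SVP in the gas phase. The change of basis set brings a reaction energy of -42.2 kcal/mol in electronic energy between the separate, relaxed molecules of the two sides at B3LYP-D3(BJ)/6-31G(d)//B3LYP-D3(BJ)/def2-SVP in the gas phase. The two remaining levels give a reaction energy of -47.9 kcal/mol in electronic energy between the separate, relaxed molecules of the two sides at M06-2X/6-31G(d)//B3LYP-D3(BJ)/def2-SVP in the gas phase. The series closes with a reaction energy of -44.7 kcal/mol in electronic energy between the separate, relaxed molecules of the two sides at M06-2X/6-311+G(d,p)//B3LYP-D3(BJ)/def2-SVP in the gas phase.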